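The forecaster could see the structures and the bonds that change, along with the level, the medium and the question put to it, but it could see no number of the calculation. The reaction as drawn is `CCO[C:9]1=[CH:8][C@@H:6](c2ccccc2)[S:3](=O)(=O)[CH2:7]1>>CCO[C:9](/[CH:8]=[CH:6]/c1ccccc1)=[CH2:7].O=[S:3]=O`. As drawn, from left to right, this step is a cheletropic loss of sulfur dioxide from a 3-sulfolene to a diene. The five-membered ring of the reactant runs through S3, C6, C8, C9 and C7. S3 carries two oxygen atoms, C6 carries a phenyl group, C9 carries an ethoxy group, and C7 is a methylene carbon. As drawn, C6-S3 and C7-S3 break, C6-C8 and C9-C7 rise to double bonds, and C8-C9 drops to a single bond.

From this drawing the forecaster reasoned that the benzylic C6-S3 would be the weaker of the two carbon-sulfur bonds. It expected that bond to stretch further at the transition state than C7-S3 on the unsubstituted methylene carbon. The forecaster argued that both bonds would lengthen well beyond their normal value. For the energy, the forecaster reasoned that the carbon-sulfur bonds of the sulfone would be strong and would find scant compensation from bond-making early on. The ethoxy group on C9 should donate into the developing diene and lower the barrier a little. The phenyl group on C6 should stabilize developing radical character there and lower it too. The forecaster concluded that the barrier would stay somewhat under that of the unsubstituted parent. The forecaster pictured the diene as largely formed at the transition state, with the carbon-sulfur interactions still significant. The forecaster judged that this transition state would be central.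

The calculation locates a saddle point with a single imaginary frequency of 200i cm-1. What happens to the two carbon-sulfur bonds on the way there? The optimised structures have C6-S3 at 1.88 Å at the reactant end of the path and C6-S3 at 2.41 Å at the transition state. The forecast of 2.45 Å for C6-S3 was 0.04 Å too long, which counts as a hit. The methylene end of the ring has C7-S3 at 1.83 Å at the reactant end of the path and C7-S3 at 2.01 Å at the transition state. On that end, the forecast of 2.30 Å for C7-S3 was 0.29 Å too long.

Next comes the electronic side of the same structure. Charges are IAO charges and bond orders are Wiberg bond orders in the IAO basis, at B3LYP-D3(BJ)/def2-SVP. The two breaking bonds keep C6-S3 with a bond order of 0.29 at the transition state and C7-S3 with a bond order of 0.57. Along the carbon chain, the same structure has C6-C8 with a bond order of 1.31, C9-C7 with a bond order of 1.15 and C8-C9 with a bond order of 1.48. By these bond orders, the diene is less fully formed than the forecaster pictured. The sulfur atom appears as S3 with a charge of 1.89 e at the reactant end of the path and then as S3 with a charge of 1.55 e at the transition state. The phenyl-bearing carbon appears as C6 with a charge of -0.27 e at the reactant end of the path and then as C6 with a charge of -0.14 e at the transition state.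

How far has each breaking bond travelled at this point? C6-S3 stands at 58% of its change in bond order, and C7-S3 stands at 28% of its change in bond order. The two breaking bonds have made 43% of their change in bond order on average, with a synchronicity of 0.64 at the transition state. Of the stretching of the two breaking bonds in the imaginary mode, C6-S3 makes up 68%. Along the path C6-S3 changes before C7-S3, and the path runs in one stage. As for the look of the transition state, the blind forecast that the transition state would be central holds: the transition state is central.

The remaining question is the height of the climb. Unless something else is named, an energy here is an enthalpy at B3LYP-D3(BJ)/def2-TZVP on geometries from B3LYP-D3(BJ)/def2-SVP in the gas phase, and a barrier is counted from the reactant at its lowest located minimum. The step has a reaction energy of 6.4 kcal/mol in enthalpy between the separate, relaxed molecules of the two sides at B3LYP-D3(BJ)/def2-TZVP//B3LYP-D3(BJ)/def2-SVP in the gas phase. Continuum media enter as a check on the climb. Going from the gas phase to the SMD (solvation model based on density) continuum model of acetonitrile at B3LYP-D3(BJ)/def2-SVP, in electronic energy, moves the barrier, counted from the reactant at its lowest located minimum, by 0.5 kcal/mol, which counts as about the same. Going from the gas phase to the SMD (solvation model based on density) continuum model of toluene at B3LYP-D3(BJ)/def2-SVP, in electronic energy, moves the barrier, counted from the reactant at its lowest located minimum, by 0.1 kcal/mol, which counts as about the same. For the barrier itself, keeping the structures of the saddle point and of the minima on both sides as B3LYP-D3(BJ)/def2-SVP gave them, the barrier in enthalpy above the reactant at its lowest located minimum in the gas phase is 13.9 kcal/mol at B3LYP-D3(BJ)/def2-SVP, 15.6 kcal/mol at B3LYP/6-31G(d), 24.7 kcal/mol at PBE0-D3(BJ)/def2-TZVP, 28.2 kcal/mol at ωB97M-V/def2-TZVP and 18.5 kcal/mol at B3LYP-D3(BJ)/def2-TZVP. The blind forecast of 30.0 kcal/mol for the barrier in enthalpy above the reactant at its lowest located minimum at B3LYP-D3(BJ)/def2-TZVP//B3LYP-D3(BJ)/def2-SVP in the gas phase was 11.5 kcal/mol too high.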